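The ethyl member: `CC[C:7]1=[CH:4][S:6][C:5](C)(C)[CH:1]=[CH:2]1>>CC/[C:7]([CH:4]=[S:6])=[CH:2]/[CH:1]=[C:5](C)C`

The oxazol-2-yl member: `C[C:5]1(C)[CH:1]=[CH:2][C:7](c2ncco2)=[CH:4][S:6]1>>C[C:5](C)=[CH:1]/[CH:2]=[C:7](/c1ncco1)[CH:4]=[S:6]`

Taken from left to right as drawn, the one reaction is a six-electron ring opening of a 2H-thiopyran, in which the bond from sulfur to the saturated ring carbon breaks, to an open-chain thiocarbonyl compound with a cis middle double bond and so is the other.

Common to both members: the same ring, the same two methyl groups on its saturated carbon, and the same bond changes, told once here. Each left-hand side is a six-membered ring with one sulfur in it. Going round, the ring atoms are S6, C4, C7, C2, C1 and C5, and C5 carries the two methyl groups. Each right-hand side is an open chain of those atoms in the order S6, C4, C7, C2, C1, C5, with C5 as the end that bears the methyl groups.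

Gone on the right: S6-C5 breaks, and no new pair of atoms is joined. S6-C4 rises to a double bond, C2-C7 rises to a double bond, and C5-C1 rises to a double bond. C7-C4 drops to a single bond, and C1-C2 drops to a single bond.

The one group that is changed sits on C7: ethyl in the ethyl member, oxazol-2-yl in the oxazol-2-yl member. It is on C7 on both sides, directly on an atom whose bonds change, as C7 is an end of both C7-C4 and C2-C7. S6-C5 does not touch C7: C4 stands between C7 and S6, and C2 and C1 stand between C7 and C5.

Lower means further towards the negative; at 1.0 kcal/mol or less apart, two reaction energies are too close to call; the four numbers rest on the structures optimised in the gas phase; both reaction energies are defined alike: the difference between the reactant and the product, each at its lowest located minimum, with the left-hand side subtracted; neither the kind of energy nor the level changes: each number is an electronic reaction energy at B3LYP-D3(BJ)/def2-SVP.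

For the reaction energy in the gas phase the calculation returns 10.5 kcal/mol for the ethyl member and 14.1 kcal/mol for the oxazol-2-yl member: a difference of 3.6 kcal/mol, and the ethyl member lies lower.

In a conductor-like polarizable continuum model of acetonitrile the ethyl member shows a reaction energy of 8.4 kcal/mol, the oxazol-2-yl member one of 12.8 kcal/mol: a difference of 4.4 kcal/mol, and the ethyl member lies lower.

The difference, the oxazol-2-yl member's reaction energy less the ethyl member's, is what a formal exchange would cost or give: the oxazol-2-yl member's reaction forwards together with the ethyl member's backwards.

From the gas phase to the conductor-like model of acetonitrile, -2.1 kcal/mol is the shift of the ethyl member's reaction energy and -1.3 kcal/mol that of the oxazol-2-yl member's; the difference reads +3.6 kcal/mol in the gas phase and +4.4 kcal/mol in the conductor-like model of acetonitrile and so changes by 0.8 kcal/mol.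

In this class, where 222 pairs of 205 reactions are counted, the median shift of a reaction energy is 1.5 kcal/mol in size, the median change of a difference 0.6 kcal/mol; eight in ten differences change by 1.3 kcal/mol or less; 181 pairs can be ranked in the gas phase, and in the conductor-like model of acetonitrile the ranking is unchanged in 173, reversed in none and lost, as too close, in 8; this pair is part of that count.

In the case of one more pair from this class, take the difference in the conductor-like model of acetonitrile to be its value in the gas phase: within 1.3 kcal/mol of that value eight times out of ten; the ranking is kept in 173 of 181 ranked pairs; single reaction energies are shifted at least twice as much, 1.5 kcal/mol against 0.6 kcal/mol in the median; the 1.3 kcal/mol reflects how the differences scatter, not how accurate the continuum model is.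

This pair: a change of 0.8 kcal/mol in the difference, within the 1.3 kcal/mol that covers eight pairs in ten; the ranking is the same both times: the ethyl member lies lower in the gas phase and in the conductor-like model of acetonitrile.

How often such an estimate holds was counted on some computed cases of the class; for further cases it may hold less often.

On the same geometries the more reliable ωB97M-V/def2-TZVP gives gas-phase reaction energies of +17.5 kcal/mol for the ethyl member and +21.2 kcal/mol for the oxazol-2-yl member.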